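We begin at the whiteboard with the bonds that form and break, and we write the step out first. `[Rh+2:1]<-1<-2<-3<-4(<-[cH]5[cH]4[cH]1[cH-]3[cH]52)(<-[n:2]1c([nH]c2c(c1-c1[cH:3]cco1)c([nH]c([nH]2)=S)=S)=S)[O:5]C(C(C)(C)C)=[O:6]>>[Rh+2:1]<-1<-2<-3<-4<-5(<-[O:5]=C([OH:6])C(C)(C)C)(<-[cH]6[cH]1[cH-]4[cH]2[cH]36)[c:3]1ccoc1-c1c2c([nH]c(=S)[nH]c2=S)[nH]c([n:2]15)=S` By the drawing, Rh1-C3 and H3-O6 form, and C3-H3 breaks. What happens here is a carbon-hydrogen cleavage at rhodium in which a bound carboxylate takes the hydrogen. We label O5 as the carboxylate oxygen on Rh1, and O6 as its partner on the same carbon. Both geometries and energies stem from OrbMol v2, a neural network potential. The ligands of Rh1 at the start include cyclopentadienyl and pivalate. We also find N2 of the thione-bearing ring on Rh1, and the carbon beside N2 carries the furan, with C3 next to that link. At the start C3 is within reach of Rh1, a contact that is not drawn. The whole holds one positive charge overall, with no counterion. Opening the carboxylate chelate comes before this step and is not in the barrier.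

A blind forecaster worked from a note on the starting form, the drawing and the kind of step, with no number in hand. The forecaster reasoned that a cationic rhodium with a bare cyclopentadienyl ring was less crowded and somewhat more electrophilic than a permethylated analogue, which favoured contact with C3 and helped the developing metal-carbon bond. It took the furan to be held in place by N2, so that closure needed only modest reorganisation and built a ring with little strain. It saw pivalate as a strong, electron-rich base whose free oxygen, O6, could swing toward H3 while O5 stayed on the metal, and it judged that the existing C3 contact paid part of the cost of approach yet also stabilised the starting minimum, which left a moderate barrier. It considered the furan position beside the ring junction less acidic than the one next to oxygen, though the electron-poor azine helped a little, and it settled on a fairly central saddle with the metal-carbon distance only slightly longer than the final bond. For the overall energy, it weighed a strong rhodium-aryl bond and a bound neutral acid against the carbon-hydrogen and rhodium-carboxylate bonds they replaced, added the loss of charge separation, and concluded that these effects nearly cancelled, leaving the step slightly downhill.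

Now we open the calculation. OrbMol v2 imitates ωB97M-V/def2-TZVPD; a small network taught at this level on similar steps corrected the electronic energies. The electronic energies hold no zero-point energy, while a hydrogen moves in this step. The zero is the first minimum, with gas-phase electronic energy. The profile gives a climb of 11.5 kcal/mol to the saddle point. The barrier rests on a single starting conformer. On the barrier the forecaster said 12.0 kcal/mol, which is 0.5 kcal/mol too high. The step ends 9.4 kcal/mol below its start, and the same profile gives 20.9 kcal/mol for the reverse step. The guess for end minus start, -2.0 kcal/mol, was 7.4 kcal/mol too high.

We turn to the geometry and follow the carbon first. At the saddle point Rh1-C3 is 2.20 Å; it is 2.48 Å at the start and 2.00 Å at the end. The guess of 2.20 Å for Rh1-C3 at the saddle met the computed value. We then follow the hydrogen on its way across. C3-H3 is 1.08 Å at the start and 1.31 Å in the transition state. The guess of 1.36 Å for C3-H3 in the transition state turned out 0.05 Å too long. At the transition state H3-O6 is 1.32 Å, at the end 0.98 Å. At the saddle point the angle C3-H3-O6 comes to 170°. We check the ligands that stay on the metal. At the saddle point Rh1-O5 comes to 2.06 Å; it is 2.03 Å at the start and 2.13 Å at the end. Rh1-N2 moves from 2.11 Å at the start to 2.13 Å in the transition structure and to 2.14 Å at the end. At the transition state the angle N2-Rh1-C3 is 80°, at the end 78°. The angle O5-Rh1-C3 measures 96° at the transition state. In the final drawing, Rh1, N2 and C3 share one ring with the carbons that link the azine to the furan. The earlier and later steps of the cycle were left out.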